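`CO[C:1]1=[C:6](O[Si](C)(C)C)[CH2:4][O:8][C:3](=O)[CH2:2]1`

Which groups sit on the reacting atoms? The ring carbon C1 carries a methoxy group, and C6, its partner in the ring double bond, carries a trimethylsiloxy group. C6 is bonded to the methylene carbon C4, and C4 is bonded to the ring oxygen O8. O8 is bonded to the carbonyl carbon C3, and C3 to the methylene carbon C2, which is bonded to C1. The ring as drawn has six atoms.

The reaction as drawn is `CO[C:1]1=[C:6](O[Si](C)(C)C)[CH2:4][O:8][C:3](=O)[CH2:2]1>>CO[C:1]([C:6](O[Si](C)(C)C)=[CH2:4])=[CH2:2].O=[C:3]=[O:8]`. The step drawn here, read from left to right, is a retro-hetero-Diels-Alder loss of carbon dioxide from a 3,6-dihydro-2-pyranone to a diene.

Which bonds have to change? C2-C3 and C4-O8 break. C2-C1 and C6-C4 each rise to a double bond, O8-C3 rises to a double bond, and C1-C6 drops to a single bond. C3 leaves with both of its oxygens as `O=C=O`. The atoms C2, C1, C6 and C4 stay linked as a chain of four carbons with a methylene at each end, and this chain is `[CH2:2]=[C:1](OC)[C:6](=[CH2:4])O[Si](C)(C)C`. The methoxy group stays on C1 and the trimethylsiloxy group stays on C6.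

What would one expect from these structures alone? The forecaster reasoned that six electrons would move around the ring, and it expected a single stage with no intermediate. It also expected the two bonds to break out of step. Stretching C4-O8 should be cheap because C4 would take on allylic cation character, which the forecaster mistakenly took to be shared with both C6 and C1, the two carbons with oxygen donors; it is shared with C1 but not with C6, the middle carbon of the allyl unit. The departing oxygen should keep its electrons in a carboxylate-like fragment. The forecaster reasoned that breaking C2-C3 at the outset would put carbanion character on C2 with no comparable stabilisation. So C4-O8 should lead and C2-C3 should follow within the same stage. The transition state was expected to lie at a central point with both bonds partly broken. The forecaster thought that the two stretched bonds would cost energy, and it expected the two oxygen groups on the diene's inner carbons to lower the barrier somewhat.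

Now to the calculation, and first to its terms. What follows is electronic energy at B3LYP-D3(BJ)/def2-SVP in the gas phase wherever nothing else is named, with each barrier counted from the minimum at the reactant end of the path. Further, by bond order is meant the Wiberg bond order in the IAO basis.

What do the two breaking ring bonds look like on the way up? One place to look is on the climb: at 23% of the stretch of the path in which the bonds change the electronic energy at B3LYP-D3(BJ)/def2-SVP in the gas phase is 25.9 kcal/mol above the minimum at the reactant end of the path, with C2-C3 at 1.56 Å (bond order 0.89), C4-O8 at 1.88 Å (0.60).

Where does the transition state lie? The transition state comes at 43% of the stretch of the path in which the bonds change. The blind forecast that the transition state would be central holds: judged by how far the bond changes have come, the transition state is central.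

How high does the energy stand at that saddle point? The climb comes out as a 30.3 kcal/mol barrier in electronic energy above the minimum at the reactant end of the path at B3LYP-D3(BJ)/def2-SVP in the gas phase. Right beside it stands a 34.8 kcal/mol barrier in electronic energy above the minimum at the reactant end of the path at ωB97M-V/def2-TZVP//B3LYP-D3(BJ)/def2-SVP in the gas phase. As for the height, the blind forecast of 33.0 kcal/mol for the barrier in electronic energy above the minimum at the reactant end of the path at B3LYP-D3(BJ)/def2-SVP in the gas phase came out 2.7 kcal/mol too high.

Do the two bonds change together or one after the other? C4-O8 is half changed at 32% of the stretch of the path in which the bonds change, and C2-C3 is half changed at 66% of that stretch. At the transition state, C2-C3 is less advanced than C4-O8. Concerning the sequence, the blind forecast that C4-O8 would change before C2-C3 along the path holds: along the path C4-O8 changes before C2-C3.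

Does the path pass through an intermediate on its way, or run straight on? Taking the profile as a whole, the forecast that the path would run in one stage holds: the path has a single stage.

What remains of the two ring bonds at the closing edge of the stretch? The place to look next is that edge itself: at 100% of the stretch of the path in which the bonds change the electronic energy at B3LYP-D3(BJ)/def2-SVP in the gas phase is 7.8 kcal/mol above the minimum at the reactant end of the path, with C2-C3 at 2.38 Å (bond order 0.09), C4-O8 at 2.69 Å (0.01).

At 100% of that stretch the path is not yet at its end: the energy there lies 12.8 kcal/mol above the minimum at the product end of the path. The calculation gives a reaction energy in electronic energy between the minima at the two ends of the path at B3LYP-D3(BJ)/def2-SVP in the gas phase that comes to -5.0 kcal/mol.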